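How high is the barrier to turning the amide bond in each of these molecules? An answer begins at the drawings. Case A, `N1(Cc2c(CC1)c([c:2]([N:5]([CH3:1])[C:4](CC)=[O:3])s2)C(OCC)=O)C(C)=O`, has a thiophene ring whose carbon C2 bears the amide nitrogen N5. N5 also holds the methyl carbon C1 and the carbonyl carbon C4, and C4 carries the oxygen O3 and an ethyl group, which makes a propanoyl amide. Case B, `c1[cH:7][c:10]([N:9]([CH3:11])[C:8](=[O:6])C)c2c(n(Cc3c(cccc3F)F)c(n2)-c2c(cccc2F)F)c1`, is a benzimidazole whose benzene ring carbon C10 bears the amide nitrogen N9. N9 also holds the methyl carbon C11 and the carbonyl carbon C8, and C8 carries the oxygen O6 and a methyl group, which makes an acetyl amide. In each the step is a rotation around the bond from carbon to nitrogen of an N-aryl amide. The moving parts are alike in this much: each nitrogen bears a methyl group, an aromatic ring carbon and a carbonyl carbon. They differ in three ways. The acyl group ends in ethyl in case A and in methyl in case B. The aromatic ring is a thiophene in case A and a benzene ring in case B. The ring neighbours differ as well: C2 stands between the sulfur and a ring carbon bearing an ethyl ester, while C10 stands between C7, which carries hydrogen, and a fused carbon bonded to an imidazole nitrogen. The source of both energies and geometries is OrbMol v2, which is a neural network potential. The answer now follows each molecule along its path, beginning with the groups on nitrogen. C1 and C2 of case A trade places: C1 is on the side of O3 in the first minimum, C2 in the second minimum. C4-N5 of case A is 1.38 Å in the first minimum, 1.47 Å at the saddle and 1.38 Å in the second minimum. C2-N5 of case A turns as well on the way. The same reading then applies to the second drawing. In the first minimum C11 of case B stands on the side of O6, and in the second minimum C10 does. C8-N9 of case B reads 1.46 Å in the transition structure, against 1.37 Å in the first minimum and 1.38 Å in the second minimum. At the transition state the torsion angle O6-C8-N9-C11 of case B comes to 61°; it is about 5° in the first minimum and about 165° in the second minimum. At the saddle point the torsion O6-C8-N9-C10 of case B comes to -80°; it is about 175° in the first minimum and about 0° in the second minimum. At the transition state both groups on N9 of case B lean toward O6, one on each face of the carbonyl plane. The angle sum at N9 of case B goes from 360° in the first minimum to about 345° in the transition structure and to 359° in the second minimum. C8-O6 of case B moves from 1.22 Å through 1.20 Å in the transition state to 1.21 Å. In the first minimum the twist about N9-C10 (zero when flat) of case B is about 65°, at the saddle point about 25°, in the second minimum about 65°. A turn about N9-C10 of case B comes with the motion. The energies come last. Numbers mean gas-phase electronic energy, counted from the first minimum. The calculation gives a barrier of 18.1 kcal/mol for case A and a barrier of 12.8 kcal/mol for case B. Each barrier comes from one starting conformer only. The end of case A lies 2.8 kcal/mol above the start. The end of case B lies 4.8 kcal/mol above the start. The same profile holds a barrier of 8.0 kcal/mol for the way back of case B. From case B to case A the barrier goes up by 5.3 kcal/mol. This figure sets a propanoyl amide on a thiophene beside an acetyl amide on a benzimidazole. These molecules differ in more than the groups beside the axis. Those differences include the ester, the acetylated ring nitrogen of case A, and the fluorinated phenyl and benzyl groups on the imidazole of case B. One saddle point was located per molecule, and others may exist. Every figure here rests on the calculation named earlier. The potential stands in for ωB97M-V in def2-TZVPD.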